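`COC(=O)[C:7]1([C:1](=O)[N:4]=[N+:3]=[N-:2])CC1`

The reactant is built on a three-membered carbon ring. One ring carbon, C7, bears a methyl ester group and the acyl azide carbon C1, and C1 carries a carbonyl oxygen and the azide chain N4, N3, N2. The step as drawn is `COC(=O)[C:7]1([C:1](=O)[N:4]=[N+:3]=[N-:2])CC1>>COC(=O)[C:7]1([N:4]=[C:1]=O)CC1.[N:3]#[N:2]`. The step drawn here, read from left to right, is a Curtius rearrangement. Read off the two sides, C7-N4 forms, C7-C1 breaks and N4-N3 breaks, while C1-N4 rises to a double bond and N3-N2 to a triple bond. N3 and N2 leave as a separate molecule of dinitrogen, and an isocyanate group remains on the intact ring.

The forecaster pictured a transition state in which C7 would bridge C1 and N4. It reasoned that the ring carbon should migrate rather well, on the mistaken premise that its ring bonds could stabilise a partial positive charge on the migrating centre; cyclopropane bonds stabilise such a charge on a carbon attached to the ring, not on a ring carbon itself. The forecaster expected the ester group on C7 to pull electron density away and to raise the cost of the bridged geometry. The forecaster reasoned that this effect and the supposed stabilisation would partly offset each other. For the reaction energy, the forecaster reasoned that the strong triple bond of dinitrogen would govern the outcome. It argued that a weak nitrogen-nitrogen bond and the bond to C1 would be traded for a strong carbon-nitrogen bond and the cumulated isocyanate. The forecaster concluded that the step should run distinctly downhill.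

For the numbers that follow, energies are given in electronic energy at ωB97M-V/def2-TZVP//B3LYP-D3(BJ)/def2-SVP in the gas phase, unless something else is named, and a barrier is counted from the reactant at its lowest located minimum. The calculation gives the step a 29.0 kcal/mol barrier in electronic energy above the reactant at its lowest located minimum at ωB97M-V/def2-TZVP//B3LYP-D3(BJ)/def2-SVP in the gas phase. Concerning the height of the saddle point, the blind forecast of 27.0 kcal/mol for the barrier in electronic energy above the reactant at its lowest located minimum at ωB97M-V/def2-TZVP//B3LYP-D3(BJ)/def2-SVP in the gas phase lies 2.0 kcal/mol under the calculated value and counts as a hit.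

Other kinds of energy describe the same saddle point. With zero-point energy included, the step has a 26.0 kcal/mol barrier in electronic energy with zero-point energy above the reactant at its lowest located minimum at ωB97M-V/def2-TZVP//B3LYP-D3(BJ)/def2-SVP in the gas phase. The enthalpy figure is a 26.5 kcal/mol barrier in enthalpy above the reactant at its lowest located minimum at ωB97M-V/def2-TZVP//B3LYP-D3(BJ)/def2-SVP in the gas phase. Turning to free energy, going from electronic energy to free energy (harmonic, 1 atm) at B3LYP-D3(BJ)/def2-SVP in the gas phase lowers the barrier, counted from the reactant at its lowest located minimum, by 3.8 kcal/mol. The corresponding value is a 25.2 kcal/mol barrier in free energy (harmonic, 1 atm) above the reactant at its lowest located minimum at ωB97M-V/def2-TZVP//B3LYP-D3(BJ)/def2-SVP in the gas phase. The treatment of the low modes gives a further figure, a 25.4 kcal/mol barrier in free energy (low modes after Grimme, 1 atm) above the reactant at its lowest located minimum at ωB97M-V/def2-TZVP//B3LYP-D3(BJ)/def2-SVP in the gas phase.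

For dissolved species, the standard state of a free energy is the reference concentration at which each species is counted. The two free energies on that footing are a 25.2 kcal/mol barrier in free energy (harmonic, 1 M) above the reactant at its lowest located minimum at ωB97M-V/def2-TZVP//B3LYP-D3(BJ)/def2-SVP in the gas phase and a 25.4 kcal/mol barrier in free energy (low modes after Grimme, 1 M) above the reactant at its lowest located minimum at ωB97M-V/def2-TZVP//B3LYP-D3(BJ)/def2-SVP in the gas phase.

The step ends at a -55.7 kcal/mol reaction energy in electronic energy between the minima at the two ends of the path at ωB97M-V/def2-TZVP//B3LYP-D3(BJ)/def2-SVP in the gas phase. The same two minima show a -48.1 kcal/mol reaction energy in electronic energy between the minima at the two ends of the path at B3LYP-D3(BJ)/def2-SVP in the gas phase. The separated molecules show a -53.9 kcal/mol reaction energy in electronic energy between the separate, relaxed molecules of the two sides at ωB97M-V/def2-TZVP//B3LYP-D3(BJ)/def2-SVP in the gas phase. The blind forecast of -18.0 kcal/mol for the reaction energy in electronic energy between the separate, relaxed molecules of the two sides at ωB97M-V/def2-TZVP//B3LYP-D3(BJ)/def2-SVP in the gas phase lies 35.9 kcal/mol over the calculated value.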